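What the forecaster could see was the pair of drawn structures, the list of bonds that change, and the method by which the answer was to be obtained; no energy, length or bond order was available to it. The drawing is quickly described. Partner A is `[CH2-:4]/[O+:8]=[N:2]/C`, which bears N2, C4 and O8, and partner B is `[CH3:1][CH:3]=O`, which bears C1 and C3. In partner A the methylene carbon C4 carries a formal negative charge and is attached to the positively charged oxygen O8, which is drawn doubly bonded to the nitrogen N2, itself bearing a methyl group. In partner B the methyl carbon C1 is attached to the carbonyl carbon C3. The whole change is `C/[N:2]=[O+:8]/[CH2-:4].O=[CH:3][CH3:1]>>C[N:2]([O:8][CH2:4][CH3:1])[CH:3]=O`. C4-C1 forms, N2-C3 forms, and C1-C3 breaks, so the methyl group ends up as part of an ethyl group on oxygen and the formyl group ends up on nitrogen.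

The forecaster reasoned that cutting an unactivated carbon-carbon single bond while two new bonds are made should be costly. It thought that C1 would be a poor site for attack until C3 had been pyramidalised by the incoming nitrogen. It assumed that the cyclic array of reacting atoms would be awkward to reach. The forecaster judged that the energy stored in the ylide and the energy released overall should bring the barrier down somewhat, but it still expected a large one. The attack of nitrogen on the carbonyl carbon was thought to be the easier of the two additions, so N2-C3 was expected to be the tighter contact and C4-C1 the longer one at the saddle point. The forecaster argued that a hard bond cleavage would push the saddle point one way and a strong release of energy the other, so that a central position should result.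

Turning to the optimised saddle point, the reacting atoms form a ring of five atoms, and the structure has a single imaginary frequency of 531i cm-1. The carbon-carbon contact comes out as C4-C1 at 2.46 Å at the transition state. The forecast of 2.25 Å for C4-C1 came out 0.21 Å too short. The nitrogen-carbon contact appears as N2-C3 at 1.57 Å. For this second distance, the forecast of 1.98 Å for N2-C3 came out 0.41 Å too long. The third distance of the ring is found as C1-C3 at 1.84 Å.

How far the bonds have come needs a definition: the bond orders are of Wiberg's kind, in the IAO basis and the charges are IAO charges, at B3LYP-D3(BJ)/def2-SVP. By that count, N2-C3 stands at 66% of its change in bond order at the transition state, while C4-C1 stands at 26% of its change in bond order. For the cleaving bond, C1-C3 stands at 37% of its change in bond order, and the three forming and breaking bonds have made 43% of their change in bond order on average. On the position of the saddle point, the blind forecast that the transition state would be central holds: this is a central transition state.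

The energy remains, and a convention is needed: what follows is electronic energy at ωB97M-V/def2-TZVP on geometries from B3LYP-D3(BJ)/def2-SVP in the gas phase wherever nothing else is named, with each barrier counted from the complex of the two partners. The products lie at a -73.8 kcal/mol reaction energy in electronic energy between the minima at the two ends of the path at ωB97M-V/def2-TZVP//B3LYP-D3(BJ)/def2-SVP in the gas phase. The climb to the saddle point amounts to a barrier of 30.4 kcal/mol in electronic energy above the complex of the two partners at ωB97M-V/def2-TZVP//B3LYP-D3(BJ)/def2-SVP in the gas phase. As to its height, the blind forecast of 45.0 kcal/mol for the barrier in electronic energy above the complex of the two partners at ωB97M-V/def2-TZVP//B3LYP-D3(BJ)/def2-SVP in the gas phase came out 14.6 kcal/mol too high.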